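Question: what does the step `C[C:5]#[N+:3][CH2-:2].CS[CH:4]=[CH2:1]>>CS[C@@H:4]1[CH2:2][N:3]=[C:5](C)[CH2:1]1` do to its atoms, and where does it stand within its class?

On the left, `[CH2-:2][N+:3]#[C:5]C` carries a methyl group on C5 and ends in a methylene carbon, C2, with the formal negative charge; N3, with the formal positive charge, stands between them and is triple-bonded to C5. Its partner `[CH2:1]=[CH:4]SC` has a methylthio group on C4 and two hydrogens on C1, the other end of the C1-C4 double bond.

As drawn, from left to right, this step is a 1,3-dipolar cycloaddition of a nitrile ylide to an alkene.

On the right stands one neutral molecule, `CS[C@@H:4]1[CH2:2][N:3]=[C:5](C)[CH2:1]1`, a five-membered ring of C1, C4, C2, N3 and C5. Two bonds form: C5-C1 joins the methyl-bearing carbon of the ylide to the methylene end of the alkene, and C2-C4 joins the methylene end of the ylide to the sulfur-bearing carbon. C1-C4 drops to a single bond, and the carbon-nitrogen triple bond is a double bond in the ring. C4 is a stereocentre in the product, drawn as one enantiomer.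

The comparison is of electronic energies in the gas phase; a reaction energy is the difference between the separate, relaxed molecules of the two sides; both levels are run on one set of geometries, from B3LYP-D3(BJ)/def2-SVP. This step's reaction energy is -70.6 kcal/mol at B3LYP-D3(BJ)/def2-SVP and -65.5 kcal/mol at B3LYP-D3(BJ)/def2-TZVP; the shift is +5.1 kcal/mol. Within the class, over 262 counted steps, shifts run from +4.1 kcal/mol to +5.8 kcal/mol in eight cases of ten, with a median of +4.9 kcal/mol; this step, one of those counted, lies inside that span. As to a further step of the class, the class's rule gives its reaction energy at B3LYP-D3(BJ)/def2-TZVP as the one at B3LYP-D3(BJ)/def2-SVP plus 4.9 kcal/mol, with a margin of 0.9 kcal/mol, as far as that span reaches from the median; it is the shift's spread that the margin measures: how near either level comes to the true value is another matter. On this step: -70.6 kcal/mol plus 4.9 kcal/mol gives -65.7 kcal/mol; the value computed at B3LYP-D3(BJ)/def2-TZVP is -65.5 kcal/mol, 0.2 kcal/mol away, inside the margin. B3LYP-D3(BJ)/def2-TZVP puts this step's reaction energy too high: on the same geometries ωB97M-V/def2-TZVP gives -77.0 kcal/mol.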